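`C[C:2]#[N+:4][S-:1].C[C:9](C)=[CH:3]C1CC1>>C[C:2]1=[N:4][S:1][C:9](C)(C)[C@@H:3]1C1CC1`

`[CH:2]#[N+:4][S-:1].C[C:9](C)=[CH:3]C1CC1>>C[C:9]1(C)[S:1][N:4]=[CH:2][C@H:3]1C1CC1`

As drawn, from left to right, either reaction is a 1,3-dipolar cycloaddition of a nitrile sulfide to an alkene.

C2 of the nitrile sulfide carries a methyl group in the methyl member and a hydrogen atom in the hydrogen member, and nothing else differs between the two starting structures. In each nitrile sulfide, C2, N4 and S1 form a three-atom unit: C2 is triply bonded to N4, N4 is singly bonded to S1, N4 bears a formal positive charge and S1 a formal negative charge. The alkene is the same molecule in both reactions: C3 and C9 share a double bond, C9 carries two methyl groups, and C3 carries a hydrogen atom and a cyclopropyl ring. Two bonds form: C2-C3 forms between the carbon end of the nitrile sulfide and C3, and S1-C9 forms between its sulfur end and C9. No bond breaks as drawn. C3-C9 drops to a single bond, and C2-N4 is drawn as a double bond in the product. The varied group stands directly on C2, an atom that takes part in a new bond, and it stays there in the product. Each product is a neutral five-membered ring of three carbon atoms, one nitrogen atom and one sulfur atom, with nitrogen and sulfur as neighbours.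

Two barriers that lie 1.0 kcal/mol or less apart count as too close to call; the geometries come from B3LYP-D3(BJ)/def2-SVP for both kinds of energy, the harmonic frequencies from the same level; the level B3LYP-D3(BJ)/def2-SVP and the gas phase hold for every barrier here; either member's barrier starts from the separated molecules; the free energies are for 298.15 K, each molecule taken as an ideal gas at 1 atm; at the saddle point the two molecules move as one: of two molecules' translation and rotation only one molecule's is left, and the free energy counts that loss where the electronic energy does not. The barriers in electronic energy are 7.4 kcal/mol for the methyl member and 6.4 kcal/mol for the hydrogen member: 1.0 kcal/mol apart, and so too close to call. The methyl member comes to a barrier of 20.2 kcal/mol in free energy, the hydrogen member to one of 18.5 kcal/mol; the gap is 1.7 kcal/mol, and the lower barrier is the hydrogen member's. The methyl member's barrier moves by +12.8 kcal/mol from electronic energy to free energy, the hydrogen member's by +12.1 kcal/mol; the gap, the hydrogen member's barrier less the methyl member's, goes from -1.0 kcal/mol to -1.7 kcal/mol: a move of 0.7 kcal/mol. Taking the counted pairs of the class together, 522 pairs of 364 reactions, a single barrier moves by a median of 13.0 kcal/mol, the gap of a pair by a median of 0.5 kcal/mol, signs left aside; eight of ten gaps keep within 1.0 kcal/mol; the order that is called in electronic energy, in 284 pairs, stands in free energy in 229, is turned round in 1 and is too close to call in 54; this pair is one of those counted. As for a further pair of this class, the gap in free energy is estimated as the gap in electronic energy, plus or minus 1.0 kcal/mol in eight cases of ten; the barriers themselves move at least twice as far: 13.0 kcal/mol in the median against 0.5 kcal/mol; these numbers leave aside how near the harmonic treatment comes to the truth. The gap of this pair moves by 0.7 kcal/mol, which lies within the 1.0 kcal/mol of eight in ten; in electronic energy the two are too close to call; in free energy the hydrogen member has the lower barrier.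

How often such an estimate holds was counted on some computed cases of the class; for further cases it may hold less often.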